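Student: What has to happen in `C=[CH:4][C@H:9](O)[C:5](=[O:6])[N:3](C)C` for it to fall apart into `O=C=CO` and `C=CN(C)C`, and how high is the barrier?

Begin with the groups around the reacting atoms. C9 is the carbinol carbon: it bears the hydroxyl group, the vinyl carbon C4 and the carbonyl carbon C5. C5 carries O6 and the dimethylamino nitrogen N3. In the products N3 sits on C4, and C9, C5 and O6 make up the ketene. So N3-C4 forms, while C9-C4 breaks and N3-C5 breaks. The reacting atoms N3, C5, C9 and C4 form a ring of four atoms at the transition state.

What would one expect from the drawings alone? The forecaster reasoned that a four-membered transition state gives poor orbital overlap. It reasoned that the vinyl carbon has to accept nitrogen while giving up a strong bond to C9. The nitrogen lone pair would have to twist out of conjugation with the carbonyl group, and a ketene in place of an amide should make the products costly, so the forecaster expected a very high barrier. The forecaster thought that N3 must swing across the ring and that the twisted acyl-nitrogen bond is the weaker one, so N3-C5 should be strongly stretched. It reasoned that C9-C4 would give way only as nitrogen binds to C4, so that bond should be stretched less and N3-C5 should be the further advanced of the two.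

The RGD1 data set reports no path followed from this saddle point at a DFT level; it assigned the saddle point to this reaction with a trained classifier. The saddle point and the energies are the set's: electronic energies at B3LYP-D3/TZVP in the gas phase, each side as the set optimised it, each molecule on its own. Ours, at B3LYP-D3(BJ)/def2-SVP on the set's geometries, are the bond orders (Wiberg, IAO basis) and the IAO charges.

The optimised saddle point has 1.69 Å for N3-C4 and 1.97 Å for C9-C4 and 1.55 Å for N3-C5 at the transition state. For the carbon-carbon bond, the forecast of 1.90 Å for C9-C4 was 0.07 Å too short, which counts as a hit. The forecast of 2.30 Å for N3-C5 was 0.75 Å too long. How far has each bond come in bond order? In the calculation N3-C4 has made 57% of its change in bond order, C9-C4 has made 51% of its change in bond order, and N3-C5 has made 34% of its change in bond order. Set the two breaking bonds side by side: the bond order of N3-C5 at the transition state, 0.79, is larger than that of C9-C4, 0.49. On their standing against each other, the blind forecast that N3-C5 would be further along than C9-C4 at the transition state has the numbers leaning against it: they put C9-C4 ahead, though not by enough on every measure for a firm call. As to where the whole structure stands between the two sides, the saddle point is central, and on average the three forming and breaking bonds stand at 47% of their change in bond order at the transition state.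

Now the energies. The climb comes out as a 93.2 kcal/mol barrier above the reactant. On that height, the blind forecast of 92.0 kcal/mol for the barrier was 1.2 kcal/mol too low, which counts as a hit. The two sides compare with a reaction energy of 52.8 kcal/mol. For the way back the calculation leaves a 40.4 kcal/mol reverse barrier above the separate products.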